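`C[C:3]([CH3:9])=[C:10](C)[CH-:5][N+:2]#[C:7]c1ccc(F)cc1`

A: One bond to make and one to break: H9-C7 has to form and H9-C9 has to break. The reaction as drawn is `C[C:3]([CH3:9])=[C:10](C)[CH-:5][N+:2]#[C:7]c1ccc(F)cc1>>C[C:3](=[CH2:9])/[C:10](C)=[CH:5]\[N:2]=[CH:7]\c1ccc(F)cc1`.

B: Which carbon holds H9 at the start?

A: C9, a methyl carbon on C3. C3 carries a second methyl group, which keeps all its hydrogens in the drawing, and it is double-bonded to C10. C10 carries a methyl group of its own and is joined to C5. C5 bears the formal negative charge and N2 the formal positive one. C7, on the far side of N2, carries the fluorophenyl ring.

B: So H9 has to travel from one end of that chain to the other. What is the name for the step?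

A: The step drawn here, read from left to right, is a [1,6] shift of hydrogen from a methyl group, cis to the dipole on the far carbon of the vinyl group, to the nitrile carbon of a C-vinyl nitrile ylide, giving a 2-azatriene.

B: And the rest of the chain, in the drawn structures?

A: C9-C3 rises to a double bond, C3-C10 drops to a single bond, C10-C5 rises to a double bond, and N2-C7 drops from a triple to a double bond. The drawn product carries no formal charges, and the former H9 sits on C7 beside the fluorophenyl ring.

B: Then let us fix our terms before we walk the path. Unless something else is named, barriers are counted from the minimum at the reactant end of the path and given in electronic energy, in the gas phase, at B3LYP-D3(BJ)/def2-SVP. Also, bond orders are Wiberg bond orders in the IAO basis.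

A: Look at H9 and its two partners, C9 and C7: the point at 3% of the stretch of the path in which the bonds change has an electronic energy at B3LYP-D3(BJ)/def2-SVP in the gas phase of 4.5 kcal/mol above the minimum at the reactant end of the path, with 2.08 Å for H9-C7 (bond order 0.06), 1.12 Å for H9-C9 (0.89).

B: Where does the transition state lie?

A: The transition state comes at 59% of the stretch of the path in which the bonds change. Judged by how far the bond changes have come, the transition state is early. The path has a single stage.

B: How high is it?

A: The climb comes out as a barrier of 9.2 kcal/mol above the minimum at the reactant end of the path, in electronic energy at B3LYP-D3(BJ)/def2-SVP in the gas phase. Beside it stands a barrier of 13.4 kcal/mol above the minimum at the reactant end of the path, in electronic energy at ωB97M-V/def2-TZVP//B3LYP-D3(BJ)/def2-SVP in the gas phase.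

B: Which atoms do we look at beyond the barrier?

A: H9 again, between C7 and C9: the point at 98% of the stretch of the path in which the bonds change has an electronic energy at B3LYP-D3(BJ)/def2-SVP in the gas phase of 7.7 kcal/mol below the minimum at the reactant end of the path, with 1.10 Å for H9-C7 (bond order 0.87), 1.99 Å for H9-C9 (0.05). At 98% of that stretch the path is not yet at its end: the energy there lies 14.1 kcal/mol above the minimum at the product end of the path. The calculation gives a reaction energy that comes to -21.8 kcal/mol between the minima at the two ends of the path, in electronic energy at B3LYP-D3(BJ)/def2-SVP in the gas phase.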